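The first reactant, `CCOC(=O)[N-:8]/[N+:7](C)=[N:1]/C`, is a chain of three nitrogen atoms. N8, at one end, carries the ethoxycarbonyl group and the formal negative charge. N7, in the middle, carries a methyl group and the formal positive charge. N1, at the other end, carries a second methyl group and is drawn doubly bonded to N7. The second reactant, `C[C:9]#[CH:5]`, is a terminal alkyne with a methyl group on C9 and a hydrogen on C5. The two ends of the chain, N1 and N8, are the atoms that bond to the alkyne, and they can meet its two carbons in two ways.

Path 2 is drawn as `CCOC(=O)[N-:8]/[N+:7](C)=[N:1]/C.C[C:9]#[CH:5]>>CCOC(=O)[N:8]1[N:7](C)[N:1](C)[C:9](C)=[CH:5]1`: N1-C9 forms and N8-C5 forms, and the methyl-bearing ring carbon stands next to N1. Path 1 is drawn as `CCOC(=O)[N-:8]/[N+:7](C)=[N:1]/C.C[C:9]#[CH:5]>>CCOC(=O)[N:8]1[N:7](C)[N:1](C)[CH:5]=[C:9]1C`: N1-C5 forms and N8-C9 forms, and the methyl-bearing ring carbon stands next to N8. Each path makes two new bonds and closes a ring of five atoms, and in each N1-N7 drops to a single bond and C5-C9 drops from a triple to a double bond. The same atoms end up in the ring; the paths differ in which carbon each nitrogen end takes.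

The forecaster reasoned that the ester group would pull the negative charge of N8 into the carbonyl. It reasoned that N1 would then be the stronger nucleophilic end. The forecaster thought that the methyl group on C9 would push the frontier orbital amplitudes toward C5, and that C9 would better carry any positive charge. The forecaster judged that N1 bonding to C5 would be the electronically matched pairing, with N8 closing onto C9. On path 2 the methyl groups on N1 and C9 would come near each other, while on path 1 the hydrogen on C5 would sit beside the methyl group on N1. The forecaster expected that path 1 would have the lower barrier.

Energies are given in electronic energy at ωB97M-V/def2-TZVP//B3LYP-D3(BJ)/def2-SVP in the gas phase, unless something else is named, and a barrier is counted from the separated molecules. For the two barriers, the blind forecast that path 1 would have the lower barrier does not hold: the barrier in electronic energy above the separated molecules at ωB97M-V/def2-TZVP//B3LYP-D3(BJ)/def2-SVP in the gas phase on path 2, 12.7 kcal/mol, and that on path 1, 12.1 kcal/mol, are about the same. The barrier in electronic energy above the separated molecules at ωB97M-V/def2-TZVP//B3LYP-D3(BJ)/def2-SVP in the gas phase of path 1 and that of path 2 lie 0.6 kcal/mol apart, which counts as about the same. Path 1 and path 2 lie too close to name a winner.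

The next question is how the two transition states compare in structure. In both, the reacting atoms form a ring of five atoms. By bond order is meant the Wiberg bond order in the IAO basis, by charge the IAO charge, at B3LYP-D3(BJ)/def2-SVP. The transition state is early in both paths. Take the pairing of N1 with C9 and N8 with C5. N1-C9 has made 30% of its change in bond order at the transition state of path 2, and N8-C5 has made 32% of its change in bond order. At the transition state of path 2, N8-C5 and N1-C9 are about equally far along. Now the opposite pairing, N1 with C5 and N8 with C9. N1-C5 has made 33% of its change in bond order at the transition state of path 1, and N8-C9 has made 26% of its change in bond order.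

How is charge spread over the reacting atoms? Begin with the methyl-bearing end of the chain. At this atom, the charge on N1 at the transition state of path 2, -0.20 e, and that at the transition state of path 1, -0.18 e, are about the same. The ester-bearing end comes out with a charge of -0.27 e on N8 at the transition state of path 2 beside a charge of -0.29 e on N8 at the transition state of path 1. The alkyne carbons carry a charge of -0.03 e on C9 at the transition state of path 2 and a charge of -0.20 e on C5. Their counterparts carry a charge of 0.01 e on C9 at the transition state of path 1 and a charge of -0.23 e on C5.

Past the transition states lie the two ring products, `CCOC(=O)N1C=C(C)N(C)N1C` and `CCOC(=O)N1C(C)=CN(C)N1C`. For these, the reaction energy in electronic energy between the separate, relaxed molecules of the two sides at ωB97M-V/def2-TZVP//B3LYP-D3(BJ)/def2-SVP in the gas phase on path 2, -62.6 kcal/mol, and that on path 1, -62.3 kcal/mol, are about the same. One comparison remains, on the method behind the optimised structures: the barrier in electronic energy above the separated molecules at B3LYP-D3(BJ)/def2-SVP in the gas phase on path 1, 6.0 kcal/mol, is lower than that on path 2, 7.2 kcal/mol.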